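How high is the barrier for this turn? Go to the drawing.

`[CH2:6]1C[C@H](n2cnc3c(c2=O)sc(c3)-c2ccc(cc2)Cl)C[N:5]1[C:2]([N:4]([C@@H:1]1CNCC1)[CH3:7])=[O:3]`

C2 carries O3, the ring nitrogen N5 of a pyrrolidine, and N4, and N4 in turn carries the methyl C7 and the ring carbon C1 of another pyrrolidine. The step is a turn about the bond from carbon to nitrogen in a urea. Keep your eye on C2-N4 as the axis. OrbMol v2 (a neural network potential) supplied structures and energies.

The forecaster had the structures, the kind of step and a remark on the starting form, and no number, and reasoned that N4 shared the carbonyl with N5, which already weakened the partial double bond. Crowding, the forecaster thought, weakened it further, as the substituent on N4 facing N5 collided with the ring methylene C6, leaving a twisted start with slightly pyramidal nitrogens. The forecaster placed the small methyl C7 toward the pyrrolidine ring and the bulkier C1 beside O3, and judged the end, with C1 pushed toward C6, to lie somewhat higher. A twisted start, in this reasoning, had already paid part of the cost of rotation, and the strain eased as N4 swung perpendicular. At the saddle the forecaster pictured N4 fully pyramidal, its lone pair out of the carbonyl system, and N5 donating harder and shortening its own bond to C2. The barrier was therefore placed well below that of a simple amide, with the distant thienopyrimidinone and chlorophenyl groups taken to matter little. The axis, having lost its double-bond character, was pictured as stretching at the saddle.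

Now the calculation. The scale is gas-phase electronic energy, from the starting minimum, except where stated. You get a 6.8 kcal/mol barrier in electronic energy. The path was followed from a single starting conformer. The same crossing carries a free energy barrier of 6.2 kcal/mol at 298 K and one atmosphere (Grimme's treatment of low modes). The guess of 9.5 kcal/mol for the barrier in electronic energy ended up 2.7 kcal/mol too high. The end lies at 0.1 kcal/mol in electronic energy against the start, which counts as level. The free energy of the step at 298 K comes to -0.3 kcal/mol.

Who sits beside O3? The side of O3 is held by C1 in the first minimum and by C7 in the second minimum. At the transition state both groups on N4 lean toward O3, one on each face of the carbonyl plane. In the first minimum the torsion angle O3-C2-N4-C7 is about 145°, at the transition state 66°, in the second minimum about 10°. The dihedral angle O3-C2-N4-C1 is about -5° in the first minimum, -63° at the transition state and about -145° in the second minimum.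

What about the axis? C2-N4 passes from 1.38 Å in the first minimum to 1.43 Å in the transition structure and to 1.38 Å in the second minimum. For the axis at the saddle point the forecast came to 1.45 Å, 0.02 Å too long.

And the partner bond? In the first minimum C2-N5 is 1.39 Å, at the saddle point 1.35 Å, in the second minimum 1.39 Å. The departure from flat about C2-N5 is about 0° at all three points.

What of N4 itself? The total of the bond angles around N4 moves from 353° through about 335° at the saddle point to 355°. OrbMol v2 stands in for ωB97M-V with def2-TZVPD. C2-O3 keeps the value 1.22 Å from start to end. Just one of the two ways over the top was followed.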